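`CC(=O)[CH:9]=[N+:1]=[N-:5].C/[CH:8]=[CH:2]/C=O`

Five atoms carry every change in this step: C9, N1 and N5 of `CC(=O)[CH:9]=[N+:1]=[N-:5]`, and C8 and C2 of `C/[CH:8]=[CH:2]/C=O`. At the saddle point these reacting atoms form a ring of five. C9 bears the acetyl group and is drawn with a double bond to N1, which carries the formal positive charge; N5, at the end of the chain, carries the negative one. In the other molecule C8 bears the methyl group and C2 the aldehyde group.

What must happen to reach `CC(=O)[C@@H:9]1[N:1]=[N:5][C@H:8](C)[C@H:2]1C=O`? C9-C2 forms and N5-C8 forms. C9-N1 drops to a single bond, and C2-C8 drops to a single bond as well. The formal charges on the two nitrogen atoms are gone in the product as drawn, and three carbon atoms of its ring have become stereocentres.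

The drawing says which bonds change. It says nothing about the height of the saddle point, and a sceptic has to ask what a height means before quoting one. Which kind of energy, from which zero, on whose geometries? The convention comes before any value: energies are given in electronic energy at B3LYP-D3(BJ)/def2-SVP in the gas phase, unless something else is named, and a barrier is counted from the separated molecules.

How high, then, is the saddle point at the level that found it? The optimised structures yield a 13.6 kcal/mol barrier in electronic energy above the separated molecules at B3LYP-D3(BJ)/def2-SVP in the gas phase. What lies on the far side? For the ring product the same calculation has a -23.2 kcal/mol reaction energy in electronic energy between the separate, relaxed molecules of the two sides at B3LYP-D3(BJ)/def2-SVP in the gas phase.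

One value at one level is still one value. What do other levels say, each as a single point on the saddle point and the minima already optimised? The nearest in name comes next: in electronic energy in the gas phase, the change from B3LYP-D3(BJ)/def2-SVP to B3LYP/def2-SVP//B3LYP-D3(BJ)/def2-SVP raises the barrier, counted from the separated molecules, by 9.0 kcal/mol. Its reaction energy stands as a -15.5 kcal/mol reaction energy in electronic energy between the separate, relaxed molecules of the two sides at B3LYP/def2-SVP//B3LYP-D3(BJ)/def2-SVP in the gas phase.

Next in line is a level of a different name and a different basis set. Here, in electronic energy in the gas phase, the change from B3LYP-D3(BJ)/def2-SVP to PBE0-D3(BJ)/def2-TZVP//B3LYP-D3(BJ)/def2-SVP raises the barrier, counted from the separated molecules, by 2.1 kcal/mol. The product side is answered by a -26.9 kcal/mol reaction energy in electronic energy between the separate, relaxed molecules of the two sides at PBE0-D3(BJ)/def2-TZVP//B3LYP-D3(BJ)/def2-SVP in the gas phase.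

What of the third? In its case, in electronic energy in the gas phase, the change from B3LYP-D3(BJ)/def2-SVP to M06-2X/def2-TZVP//B3LYP-D3(BJ)/def2-SVP raises the barrier, counted from the separated molecules, by 6.4 kcal/mol. Beside it stands a -23.9 kcal/mol reaction energy in electronic energy between the separate, relaxed molecules of the two sides at M06-2X/def2-TZVP//B3LYP-D3(BJ)/def2-SVP in the gas phase.

And the fourth? For this one, in electronic energy in the gas phase, the change from B3LYP-D3(BJ)/def2-SVP to ωB97X-D/def2-TZVP//B3LYP-D3(BJ)/def2-SVP raises the barrier, counted from the separated molecules, by 7.2 kcal/mol. The reaction energy is a -24.8 kcal/mol reaction energy in electronic energy between the separate, relaxed molecules of the two sides at ωB97X-D/def2-TZVP//B3LYP-D3(BJ)/def2-SVP in the gas phase.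

Which barrier does a reader quote for this step? Only one with its level attached, and set side by side, the barrier in electronic energy above the separated molecules in the gas phase, always with the saddle point and the minima on both sides as optimised at B3LYP-D3(BJ)/def2-SVP, comes to 13.6 kcal/mol at B3LYP-D3(BJ)/def2-SVP, 22.6 kcal/mol at B3LYP/def2-SVP, 20.0 kcal/mol at M06-2X/def2-TZVP, 15.7 kcal/mol at PBE0-D3(BJ)/def2-TZVP and 20.8 kcal/mol at ωB97X-D/def2-TZVP.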